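Start with the groups, and read them off the reaction as drawn, `C[c:8]1[n:7][n:9][n:1](C(F)F)[n:5]1>>C[C:8]#[N+:5][N-:1]C(F)F.[N:7]#[N:9]`: a methyl group sits on C8 and a difluoromethyl group sits on N1. The step drawn here, read from left to right, is a loss of dinitrogen from a 2,5-disubstituted tetrazole to a nitrile imine.

Now take the left side atom by atom. What is `C[c:8]1[n:7][n:9][n:1](C(F)F)[n:5]1`? It is a five-membered ring of one carbon and four nitrogens. Walk round it and you go from C8 to N7, from N7 to N9, from N9 to N1, from N1 to N5, and from N5 back to C8. Two of those five atoms carry a group. The methyl group is on the ring carbon, C8, whose ring neighbours are N7 and N5, and neither of them carries a group. The difluoromethyl group is attached to N1 through its carbon, and that carbon bears two fluorines and a hydrogen. The ring neighbours of N1 are N9 and N5, again with no group on them. So N5 stands between the two substituted atoms, and N7 and N9 make up the unsubstituted stretch of the ring.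

What has to break? Two bonds, C8-N7 and N1-N9. Each of them joins a substituted ring atom to one of that unsubstituted pair: C8-N7 on the methyl side, N1-N9 on the difluoromethyl side. Cut both, and N7 and N9 come away from the ring as `[N:7]#[N:9]`, two nitrogens joined by a triple bond. You can see that N9-N7 is a ring bond on the left and that triple bond on the right.

What remains of the ring? An open chain, `C[C:8]#[N+:5][N-:1]C(F)F`. Read along it and you meet the methyl group on C8, then C8-N5 drawn as a triple bond, then N1 attached to N5, and the difluoromethyl group on N1. In that drawing N5 carries a formal positive charge and N1 a formal negative charge. Every pair of atoms bonded on the right was already bonded on the left, and one molecule has become two.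

How far have the two breaking bonds come at the saddle point, and how high does it stand?

A bond's progress is the share made of its change in Wiberg bond order from end to end of the path; the energies, electronic, in the gas phase, at B3LYP-D3(BJ)/def2-SVP, count from the minimum at the reactant end of the path. 35.9 kcal/mol is the barrier, +12.8 kcal/mol the reaction energy. The saddle point has C8-N7 at 1.77 Å (bond order 0.54) and N1-N9 at 2.14 Å (bond order 0.34). The 74 steps of its class, computed alike, have a median of 68% for how far the two breaking bonds have come at the saddle point, and eight of ten lie between 67% and 71%; here it is 66% on the mean: this step lies at the lower edge of that span. These steps split at their median reaction energy, +20.4 kcal/mol: the less uphill half has its saddle points at a median of 68%, the other half at 69%: in this class the two halves do not part clearly; this step is of the less uphill half. Three classes computed alike, in the order of their median reaction energies, each with that median and with the median of how far the bonds have come at its saddle points: 1,461 steps of the kind a 1,3-dipolar cycloaddition of a nitrile oxide to an alkene: -34.6 kcal/mol, 26%; 68 steps of the kind a [2+2] cycloaddition of two ketenes to a cyclobutane-1,3-dione: -27.8 kcal/mol, 39%; this step's own class, 74 steps: +20.4 kcal/mol, 68%. At the more reliable ωB97M-V/def2-TZVP the median reaction energy for the 1,3-dipolar cycloaddition of a nitrile oxide to an alkene would be about -45 kcal/mol in place of -34.6 kcal/mol.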